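`CCC[NH2+:3][BH3-:4].C1COC([CH:9]=[O:5])O1`

Two bonds to make, H3-O5 and H4-C9, and two to break, H3-N3 and B4-H4, all in one drawn reaction: `CCC[NH2+:3][BH3-:4].C1COC([CH:9]=[O:5])O1>>CCC[NH:3][BH2:4].C1COC([CH2:9][OH:5])O1`. The step drawn here, read from left to right, is a transfer of two hydrogens from an amine borane to a carbonyl group.

Reading the left side. In `CCC[NH2+:3][BH3-:4]` the boron B4 carries H4 and two other hydrogens, and the nitrogen N3 carries H3, one other hydrogen and the propyl chain. B4 and N3 are bonded to each other, with a formal minus on B4 and a formal plus on N3. In `C1COC([CH:9]=[O:5])O1` C9 is double-bonded to O5 and also carries one hydrogen and a ring carbon. The ring of that molecule has five atoms, two of them oxygen.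

Now the right side. In `CCC[NH:3][BH2:4]` neither H4 nor H3 remains and no formal charge is drawn, and `C1COC([CH2:9][OH:5])O1` has the former H4 on C9 and the former H3 on O5. C9-O5 drops to a single bond. So H4 travels from B4 to C9, and H3 travels from N3 to O5. Each bond that forms pairs with one that breaks at the same hydrogen: H3-O5 with H3-N3, H4-C9 with B4-H4. The propyl chain and the ring are drawn alike on both sides, with no labelled atom in them.

Conventions for these notes: here the level is B3LYP-D3(BJ)/def2-SVP in the gas phase, energies are told in electronic energy and a barrier is measured from the complex of the two partners, save where something else is named. Also, the bond orders are of Wiberg's kind, in the IAO basis.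

Now follow H4 and H3 across, with all four bonds in view: 25% of the way along the stretch of the path in which the bonds change, the electronic energy at B3LYP-D3(BJ)/def2-SVP in the gas phase lies 3.8 kcal/mol above the complex of the two partners; H3-O5 measures 1.62 Å (bond order 0.12), H4-C9 measures 1.68 Å (0.19), H3-N3 measures 1.05 Å (0.77), B4-H4 measures 1.27 Å (0.75).

Where along this stretch does the transition state lie? The transition state lies at 42% of the stretch of the path in which the bonds change. How high is that point? The calculation gives a barrier of 5.1 kcal/mol at B3LYP-D3(BJ)/def2-SVP in the gas phase, in electronic energy, above the complex of the two partners. Next to it goes a barrier of 9.7 kcal/mol at ωB97M-V/def2-TZVP//B3LYP-D3(BJ)/def2-SVP in the gas phase, in electronic energy, above the complex of the two partners.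

How far have the four bonds gone there, taken as a set? At the transition state the four forming and breaking bonds stand, on average, at 35% of their change in bond order; under 40% counts as early and over 60% as late, so it is early; the per cent of the stretch measures something else, the place on the way.

Does H3 leave N3 and reach O5 in one movement, or does one of these two bonds run ahead of the other? Along the path H3-O5 and H3-N3 change together. How do the two bonds at H4 stand against H3-N3 at the transition state? At the transition state, H4-C9 is further along than H3-N3, and B4-H4 is further along than H3-N3 at the transition state. And where on the stretch does each of these bonds reach the midpoint of its change? B4-H4 is half changed at 44% of the stretch of the path in which the bonds change; H4-C9 is half changed at 45% of that stretch; H3-N3 is half changed at 51% of that stretch.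

Now O5 and C9, each with its new hydrogen: 98% of the way along the stretch of the path in which the bonds change, the electronic energy at B3LYP-D3(BJ)/def2-SVP in the gas phase lies 16.2 kcal/mol below the complex of the two partners; H3-O5 measures 0.97 Å (bond order 0.79), H4-C9 measures 1.11 Å (0.89), H3-N3 measures 1.88 Å (0.07), B4-H4 measures 2.04 Å (0.05). From the point at 98% of that stretch the energy has 6.1 kcal/mol yet to fall to the minimum at the product end of the path. The calculation puts the step at a reaction energy of -22.3 kcal/mol at B3LYP-D3(BJ)/def2-SVP in the gas phase, in electronic energy, between the minima at the two ends of the path.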